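Student: How much does the barrier of this hydrogen shift depend on the level at which it is evaluated?

Tutor: Let us begin with the molecule as drawn, `Oc1[nH][cH:5][cH:9][c:3]1[NH2:8]`. It is a five-membered ring holding one ring nitrogen. C3 carries an amino group, whose nitrogen is N8, and H8 is one of the hydrogens on N8. The ring carbon on one side of C3 bears a hydroxyl group. On the other side of C3 stands C9, which has one hydrogen of its own, and beyond C9 comes C5, which is bonded to the ring nitrogen.

Now look at the other end, `OC1=[C:3]([NH-:8])[CH2:9][CH+:5]N1`. The former H8 sits on C9. So N8-H8 breaks and C9-H8 forms, and the hydrogen travels between two atoms that are both joined to C3. As drawn, N8 is left with a formal negative charge and C5 with a formal positive one, while C9 has become a saturated carbon with two hydrogens.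

The saddle point of this shift and the minima on both sides were optimised at B3LYP-D3(BJ)/def2-SVP. Every other level is a single point on those geometries. Before any energy we need a convention: what follows is electronic energy at B3LYP-D3(BJ)/def2-SVP in the gas phase wherever nothing else is named, with each barrier counted from the minimum at the reactant end of the path.

What remains open? How does the barrier respond when the dispersion term is left out? What does each of the two levels with another functional and basis set do to it? And how high is the barrier at each level?

The dispersion term is taken up at the start: at B3LYP-D3(BJ)/def2-SVP, in electronic energy, the D3(BJ) dispersion term moves the barrier, counted from the minimum at the reactant end of the path, by 0.1 kcal/mol, which counts as about the same. Next comes the change of level, and the calculation finds that going from B3LYP-D3(BJ)/def2-SVP to M06-2X/def2-TZVP//B3LYP-D3(BJ)/def2-SVP, in electronic energy in the gas phase, raises the barrier, counted from the minimum at the reactant end of the path, by 5.1 kcal/mol. For the remaining level, going from B3LYP-D3(BJ)/def2-SVP to ωB97M-V/def2-TZVP//B3LYP-D3(BJ)/def2-SVP, in electronic energy in the gas phase, raises the barrier, counted from the minimum at the reactant end of the path, by 4.5 kcal/mol.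

With the shifts told, here are the barriers themselves for the transfer of H8 from N8 to C9: with the saddle point and the minima on both sides kept as optimised at B3LYP-D3(BJ)/def2-SVP, the barrier in electronic energy above the minimum at the reactant end of the path in the gas phase comes to 94.0 kcal/mol at B3LYP-D3(BJ)/def2-SVP, 94.1 kcal/mol at B3LYP/def2-SVP, 99.1 kcal/mol at M06-2X/def2-TZVP and 98.5 kcal/mol at ωB97M-V/def2-TZVP.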